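`Clc1ccc(/[CH:3]=[S+:8]/[O-:7])cc1.c1cc([C:1]#[CH:9])co1`

As drawn, C3 carries one hydrogen and a chlorophenyl ring, with the chlorine para to C3, and C3 is double-bonded to S8, which carries O7. The drawing puts a formal positive charge on S8 and a formal negative charge on O7, and it places the chlorophenyl ring trans to O7 across the C3-S8 bond. That molecule is `Clc1ccc(/[CH:3]=[S+:8]/[O-:7])cc1`. Its partner, `c1cc([C:1]#[CH:9])co1`, is a terminal alkyne: C9 bears a hydrogen, and C1 bears a furan ring, attached through a ring carbon that is not adjacent to the ring oxygen. Each alkyne carbon thus has one substituent, and the reacting atoms of the other molecule have only the chlorophenyl ring, the hydrogen on C3 and each other around them.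

Two bonds form: C3 bonds to C9, the hydrogen-bearing end of the alkyne, and O7 bonds to C1, the furan-bearing end. In the same step C3-S8 drops to a single bond and C9-C1 drops to a double bond. O7-S8 is drawn as a single bond on both sides of the arrow. Every atom of both molecules stays in the product. At the transition state the reacting atoms C3, C9, C1, O7 and S8 form a ring of five atoms.

The product is `Clc1ccc([C@@H:3]2[S:8][O:7][C:1](c3ccoc3)=[CH:9]2)cc1`. Its new ring runs C3, S8, O7, C1, C9 and back to C3, with sulfur and oxygen as neighbours. The chlorophenyl ring stays on C3, which keeps its hydrogen, is bonded to S8 and C9, and is a stereocentre drawn in one configuration. The furan ring stays on C1, which is bonded to O7 and double-bonded to C9, and C9 keeps its hydrogen. Neither S8 nor O7 carries a formal charge in the product.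

44 reactions that we have computed ourselves make up a card of this reaction's class: each, as drawn, a 1,3-dipolar cycloaddition of a sulfine (a thiocarbonyl oxide) to an alkyne, each with a path that joins its two ends; all of them are computed here along the path that bonds the substituted carbon of the alkyne to the oxygen end of the dipole, and vary in the group trans to the oxygen on the thiocarbonyl S-oxide's hydrogen-bearing carbon and in the group on the triple bond. At ωB97M-V/def2-TZVP//B3LYP-D3(BJ)/def2-SVP in the gas phase, all energies are electronic; a barrier counts from the separated molecules. The card's median barrier is 17.9 kcal/mol, and eight of ten of its barriers lie between 15.9 kcal/mol and 20.4 kcal/mol. The card's test on itself: each member is left out in turn and given the median of the others; the mean absolute error is 1.3 kcal/mol, and 75% of the estimates lie within two kcal/mol. This reaction's own estimate, made without it, is 17.9 kcal/mol. Computed for this reaction itself, the barrier is 18.2 kcal/mol. That lies inside the span of the card's middle eight tenths. The estimate came out 0.3 kcal/mol too low, a miss smaller than the card's mean error of 1.3 kcal/mol. At the saddle point, for C3-C9 eight of ten of the card's reactions have 2.06 Å to 2.24 Å, the card estimates 2.10 Å, and the calculation gives 2.07 Å; for O7-C1 eight of ten of the card's reactions have 2.13 Å to 2.42 Å, the card estimates 2.35 Å, and the calculation gives 2.36 Å. By how far its bonds have changed, this is an early transition state.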